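Before any number, what do the drawn structures themselves say? The reaction is `CC(C)/[CH:1]=[S+:4]/[O-:3].FC(F)(F)C(F)(F)[CH:8]=[CH2:9]>>CC(C)[C@H:1]1[S:4][O:3][CH2:9][C@@H:8]1C(F)(F)C(F)(F)F`. C1 carries an isopropyl group and a hydrogen and is double-bonded to S4. S4 bears a formal positive charge and is bonded to O3, which bears the formal negative charge. In the other molecule, C8 carries a pentafluoroethyl group, and C9 is a bare methylene end of the double bond. Two bonds form, C1-C8 and O3-C9. C1-S4 and C8-C9 each drop to a single bond. The product holds a ring of five atoms, with sulfur and oxygen side by side.

As drawn, from left to right, this step is a 1,3-dipolar cycloaddition of a sulfine (a thiocarbonyl oxide) to an alkene.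

What stands behind a barrier for this step? The saddle point and the minima on both sides were optimised at B3LYP-D3(BJ)/def2-SVP, and every other level here is a single point on those structures. At that saddle point the reacting atoms form a ring of five atoms, and the transition state is exo. So a sceptic has three questions. How high is the barrier at the level that found the structures? What does each other level give on them? How far does each of those numbers stand from the first?

For the energies, what follows is electronic energy at B3LYP-D3(BJ)/def2-SVP in the gas phase wherever nothing else is named, with each barrier counted from the separated molecules. The optimisation level itself gives a barrier of 5.9 kcal/mol in electronic energy above the separated molecules at B3LYP-D3(BJ)/def2-SVP in the gas phase. What does the first single point give? The calculation has a barrier of 15.8 kcal/mol in electronic energy above the separated molecules at B3LYP/6-31G(d)//B3LYP-D3(BJ)/def2-SVP in the gas phase. Keep that basis set and take the next functional: the result is a barrier of 8.8 kcal/mol in electronic energy above the separated molecules at M06-2X/6-31G(d)//B3LYP-D3(BJ)/def2-SVP in the gas phase. What about a third functional on the basis set of the optimisation? There the structures carry a barrier of 10.8 kcal/mol in electronic energy above the separated molecules at ωB97X-D/def2-SVP//B3LYP-D3(BJ)/def2-SVP in the gas phase. That functional with the remaining basis set has a barrier of 21.7 kcal/mol in electronic energy above the separated molecules at ωB97X-D/def2-TZVP//B3LYP-D3(BJ)/def2-SVP in the gas phase.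

What about the whole step, from one side of the reaction to the other? The optimisation level gives a -47.6 kcal/mol reaction energy in electronic energy between the separate, relaxed molecules of the two sides at B3LYP-D3(BJ)/def2-SVP in the gas phase. The first single point brings a -36.1 kcal/mol reaction energy in electronic energy between the separate, relaxed molecules of the two sides at B3LYP/6-31G(d)//B3LYP-D3(BJ)/def2-SVP in the gas phase. Next stands a -55.2 kcal/mol reaction energy in electronic energy between the separate, relaxed molecules of the two sides at M06-2X/6-31G(d)//B3LYP-D3(BJ)/def2-SVP in the gas phase. The third functional has a -53.0 kcal/mol reaction energy in electronic energy between the separate, relaxed molecules of the two sides at ωB97X-D/def2-SVP//B3LYP-D3(BJ)/def2-SVP in the gas phase. Its partner on the remaining basis set has a -33.4 kcal/mol reaction energy in electronic energy between the separate, relaxed molecules of the two sides at ωB97X-D/def2-TZVP//B3LYP-D3(BJ)/def2-SVP in the gas phase.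

That leaves the last question, how far each barrier stands from the one at the geometry's own level. Taking the levels in the same order, in electronic energy in the gas phase, the change from B3LYP-D3(BJ)/def2-SVP to B3LYP/6-31G(d)//B3LYP-D3(BJ)/def2-SVP raises the barrier, counted from the separated molecules, by 9.9 kcal/mol. For the next functional, in electronic energy in the gas phase, the change from B3LYP-D3(BJ)/def2-SVP to M06-2X/6-31G(d)//B3LYP-D3(BJ)/def2-SVP raises the barrier, counted from the separated molecules, by 2.9 kcal/mol. For the third functional on the basis set of the optimisation, in electronic energy in the gas phase, the change from B3LYP-D3(BJ)/def2-SVP to ωB97X-D/def2-SVP//B3LYP-D3(BJ)/def2-SVP raises the barrier, counted from the separated molecules, by 4.9 kcal/mol. And on the remaining basis set, in electronic energy in the gas phase, the change from B3LYP-D3(BJ)/def2-SVP to ωB97X-D/def2-TZVP//B3LYP-D3(BJ)/def2-SVP raises the barrier, counted from the separated molecules, by 15.8 kcal/mol.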